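A blind forecast of this step begins from the drawn structures: the forecaster saw the two reactants, the product, the list of bonds that change, the level and the medium, and it saw no number of the calculation. The step as drawn is `C/[C:1](c1ccc([N+](=O)[O-])cc1)=[S+:5]\[O-:7].FC(F)(F)[C:4]#[CH:8]>>C[C@@:1]1(c2ccc([N+](=O)[O-])cc2)[S:5][O:7][C:4](C(F)(F)F)=[CH:8]1`. The step drawn here, read from left to right, is a 1,3-dipolar cycloaddition of a sulfine (a thiocarbonyl oxide) to an alkyne. In the drawing, partner A is `C/[C:1](=[S+:5]\[O-:7])c1ccc([N+](=O)[O-])cc1`, which bears C1, S5 and O7, and partner B is `[CH:8]#[C:4]C(F)(F)F`, which bears C4 and C8.

Partner A carries a methyl group and a para-nitrophenyl group on C1, and C1 is double-bonded to S5. S5 bears the formal positive charge, and O7 on S5 bears the formal negative charge. Partner B is a terminal alkyne: C8 carries hydrogen, C4 carries the trifluoromethyl group, and a triple bond joins the two. Two bonds form, C1-C8 and O7-C4. C1-S5 drops to a single bond, and C8-C4 is drawn as a double bond in the product. The product is a five-membered ring of C1, S5, O7, C4 and C8, with the methyl and aryl groups both on C1.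

From these structures the forecaster reasoned that the para-nitrophenyl group would amplify a partial positive character at C1. It reasoned that the trifluoromethyl group would make partner B a poor nucleophile at either end. The forecaster concluded that an electron-poor dipole would meet an electron-poor alkyne, and it judged that pairing to be poorly matched. It expected this mismatch to raise the barrier. It also thought that O7 bonding to C4 would put the developing negative character at the terminal carbon, and it judged that arrangement not to be the most favourable one. For the geometry, the forecaster reasoned that the quaternary C1 would bond to the unsubstituted terminal carbon C8, and it expected O7 to approach the substituted carbon C4 with some delay. The forecaster expected a C1-C8 distance at the transition state shorter than the O7-C4 distance. The forecaster expected an exothermic step, with two pi bonds traded for two sigma bonds and a ring. It reasoned that the mismatch would keep the transition state from being very early, and it concluded that the transition state would be central.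

The reacting atoms form a ring of five atoms at the transition state, which the calculation locates with a single imaginary frequency of 440i cm-1. The path runs in one stage. The optimised structure has C1-C8 at 2.25 Å at the transition state. The forecast of 2.20 Å for C1-C8 was 0.05 Å too short, which counts as a hit. The other forming bond comes in with O7-C4 at 2.09 Å. The forecast of 2.35 Å for O7-C4 was 0.26 Å too long. For comparison, the finished ring carries C1-C8 at 1.52 Å at the product end of the path and O7-C4 at 1.35 Å. Of the stretching of the two forming bonds in the imaginary mode, C1-C8 makes up 52%, and of the stretching of the two forming bonds in the imaginary mode, O7-C4 makes up 48%.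

By bond order is meant the Wiberg bond order in the IAO basis, by charge the IAO charge, at B3LYP-D3(BJ)/def2-SVP. Bond by bond, the forming pair shows C1-C8 with a bond order of 0.32 at the transition state and O7-C4 with a bond order of 0.31. The other three bonds of the reacting ring appear as C1-S5 with a bond order of 1.26, C8-C4 with a bond order of 2.48 and S5-O7 with a bond order of 1.15. C1-C8 has made 32% of its change in bond order, and O7-C4 has made 28% of its change in bond order. On average the two forming bonds stand at 30% of their change in bond order, with a synchronicity of 0.94 at the transition state. On the place of the saddle point along the path, the blind forecast that the transition state would be central does not hold: this is an early transition state.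

The frontier orbitals of the two molecules come next. Partner A has the HOMO of partner A at -6.7 eV at B3LYP-D3(BJ)/def2-SVP and the LUMO of partner A at -3.3 eV at B3LYP-D3(BJ)/def2-SVP. Partner B has the HOMO of partner B at -8.9 eV at B3LYP-D3(BJ)/def2-SVP and the LUMO of partner B at -0.3 eV at B3LYP-D3(BJ)/def2-SVP. Of the two ways to pair these orbitals, the gap from the HOMO of partner A to the LUMO of partner B at B3LYP-D3(BJ)/def2-SVP, 6.4 eV, is larger than the gap from the HOMO of partner B to the LUMO of partner A at B3LYP-D3(BJ)/def2-SVP, 5.6 eV. Between the two partners, partner A has given up 0.03 e of charge at the transition state, and partner B has taken up 0.03 e of charge at the transition state.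

The energies remain, and unless something else is named, an energy here is an electronic energy at ωB97M-V/def2-TZVP on geometries from B3LYP-D3(BJ)/def2-SVP in the gas phase, and a barrier is counted from the complex of the two partners. Each partner pays for its deformation, and the electronic distortion energy of partner B at B3LYP-D3(BJ)/def2-SVP in the gas phase, 10.1 kcal/mol, is smaller than that of partner A, 13.4 kcal/mol. The 13.4 kcal/mol of electronic energy to distort partner A, the 10.1 kcal/mol of electronic energy to distort partner B and the electronic interaction energy of -12.2 kcal/mol between them add up to the barrier of 11.3 kcal/mol in electronic energy above the separated molecules at B3LYP-D3(BJ)/def2-SVP in the gas phase. The overall step comes out with a -48.7 kcal/mol reaction energy in electronic energy between the minima at the two ends of the path at ωB97M-V/def2-TZVP//B3LYP-D3(BJ)/def2-SVP in the gas phase. The climb itself comes out as a 23.4 kcal/mol barrier in electronic energy above the complex of the two partners at ωB97M-V/def2-TZVP//B3LYP-D3(BJ)/def2-SVP in the gas phase. The blind forecast of 21.0 kcal/mol for the barrier in electronic energy above the complex of the two partners at ωB97M-V/def2-TZVP//B3LYP-D3(BJ)/def2-SVP in the gas phase was 2.4 kcal/mol too low.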